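The groups on the reacting atoms can be read from the drawing: `CCC(=O)[N-:3][N+:6](C)=[CH2:5].C[C:8]#[C:1]C=O>>CCC(=O)[N:3]1[N:6](C)[CH2:5][C:1](C=O)=[C:8]1C`. On the left, N3 bears a formal negative charge and a propanoyl group. Next to it, N6 bears a formal positive charge and a methyl group, and it is double-bonded to the methylene end C5. In the alkyne, C1 bears the formyl group and C8 bears a methyl group. Two new bonds form, C5-C1 and N3-C8, C5-N6 drops to a single bond, and C1-C8 drops from a triple to a double bond. The product holds a five-membered ring. The step drawn here, read from left to right, is a 1,3-dipolar cycloaddition of an azomethine imine to an alkyne.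

What would these structures lead one to expect? The forecaster reasoned that the propanoyl group on N3 would lower the filled orbital of the dipole and make it somewhat less nucleophilic. The forecaster argued that the aldehyde on C1 would strongly lower the empty orbital of the alkyne. The forecaster expected the methyl group on C8 to add some cost at the new bond to N3. The forecaster expected some conjugative stabilization of the saddle point as well. For the overall energy, the forecaster reasoned that two pi bonds would give way to two new single bonds. The forecaster expected the charge separation of the dipole to be quenched. The forecaster expected the surviving carbon-carbon double bond to be conjugated with the aldehyde, and it guessed an exothermic step.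

How high is the saddle point? Energies are given in electronic energy at ωB97M-V/def2-TZVP//B3LYP-D3(BJ)/def2-SVP in the gas phase and a barrier is counted from the separated molecules, unless something else is named. The step has a barrier that comes to 9.8 kcal/mol above the separated molecules, in electronic energy at ωB97M-V/def2-TZVP//B3LYP-D3(BJ)/def2-SVP in the gas phase. The blind forecast of 14.0 kcal/mol for the barrier in electronic energy above the separated molecules at ωB97M-V/def2-TZVP//B3LYP-D3(BJ)/def2-SVP in the gas phase lies 4.2 kcal/mol over the calculated value.

Does that number depend on the kind of energy quoted? Next along the line comes a barrier that comes to 11.1 kcal/mol above the separated molecules, in electronic energy with zero-point energy at ωB97M-V/def2-TZVP//B3LYP-D3(BJ)/def2-SVP in the gas phase. The saddle point then shows a barrier that comes to 10.5 kcal/mol above the separated molecules, in enthalpy at ωB97M-V/def2-TZVP//B3LYP-D3(BJ)/def2-SVP in the gas phase. The step further has a barrier that comes to 24.9 kcal/mol above the separated molecules, in free energy (harmonic, 1 atm) at ωB97M-V/def2-TZVP//B3LYP-D3(BJ)/def2-SVP in the gas phase.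

The treatment of low modes after Grimme gives each vibration an entropy between that of a harmonic oscillator and that of a free rotor, closer to the rotor the softer the vibration, while zero-point energy and enthalpy stay harmonic. With this treatment the step has a barrier that comes to 24.9 kcal/mol above the separated molecules, in free energy (low modes after Grimme, 1 atm) at ωB97M-V/def2-TZVP//B3LYP-D3(BJ)/def2-SVP in the gas phase.

The standard state is the remaining choice. The harmonic count now gives a barrier that comes to 23.0 kcal/mol above the separated molecules, in free energy (harmonic, 1 M) at ωB97M-V/def2-TZVP//B3LYP-D3(BJ)/def2-SVP in the gas phase. Its counterpart with the softened modes is a barrier that comes to 23.0 kcal/mol above the separated molecules, in free energy (low modes after Grimme, 1 M) at ωB97M-V/def2-TZVP//B3LYP-D3(BJ)/def2-SVP in the gas phase.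

What do other levels of theory give on the same geometries? With the saddle point and the minima on both sides kept as optimised at B3LYP-D3(BJ)/def2-SVP, the barrier in electronic energy above the separated molecules in the gas phase comes to 3.8 kcal/mol at B3LYP-D3(BJ)/def2-SVP, 12.1 kcal/mol at B3LYP/6-31G(d), 8.4 kcal/mol at M06-2X/6-311+G(d,p), 6.5 kcal/mol at PBE0-D3(BJ)/def2-TZVP and 9.8 kcal/mol at ωB97M-V/def2-TZVP. Taking the geometry's own level as the start, from B3LYP-D3(BJ)/def2-SVP to B3LYP/6-31G(d)//B3LYP-D3(BJ)/def2-SVP the barrier, counted from the separated molecules, rises by 8.3 kcal/mol; both barriers are in electronic energy in the gas phase. Likewise, from B3LYP-D3(BJ)/def2-SVP to M06-2X/6-311+G(d,p)//B3LYP-D3(BJ)/def2-SVP the barrier, counted from the separated molecules, rises by 4.6 kcal/mol; both barriers are in electronic energy in the gas phase. In the same way, from B3LYP-D3(BJ)/def2-SVP to PBE0-D3(BJ)/def2-TZVP//B3LYP-D3(BJ)/def2-SVP the barrier, counted from the separated molecules, rises by 2.7 kcal/mol; both barriers are in electronic energy in the gas phase.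

Where does the step lead? The path ends with a reaction energy of -58.9 kcal/mol between the minima at the two ends of the path, in electronic energy at ωB97M-V/def2-TZVP//B3LYP-D3(BJ)/def2-SVP in the gas phase. The geometry's own level gives a reaction energy of -57.6 kcal/mol between the minima at the two ends of the path, in electronic energy at B3LYP-D3(BJ)/def2-SVP in the gas phase. The step also has a reaction energy of -67.7 kcal/mol between the separate, relaxed molecules of the two sides, in electronic energy at ωB97M-V/def2-TZVP//B3LYP-D3(BJ)/def2-SVP in the gas phase. The blind forecast of -45.0 kcal/mol for the reaction energy in electronic energy between the separate, relaxed molecules of the two sides at ωB97M-V/def2-TZVP//B3LYP-D3(BJ)/def2-SVP in the gas phase lies 22.7 kcal/mol over the calculated value.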